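Let us put the step on the board: `C/[CH:4]=[CH:8]\[CH:5]=[CH2:6].Clc1ccccc1[CH:9]=[O:2]>>C[C@@H:4]1[CH:8]=[CH:5][CH2:6][C@@H:9](c2ccccc2Cl)[O:2]1`. At first sight the forecaster thought the carbonyl group of the aldehyde would add across the two ends of the conjugated diene in one concerted event.

The step drawn here, read from left to right, is a hetero-Diels-Alder reaction of a diene with a heterodienophile.

Partner A is `[CH2:6]=[CH:5]/[CH:8]=[CH:4]\C`, which bears C4, C5, C6 and C8, and partner B is `[O:2]=[CH:9]c1ccccc1Cl`, which bears O2 and C9. C4 carries the methyl group, C6 is the unsubstituted methylene end, and C9 is the carbonyl carbon with the chlorophenyl ring on it. Two bonds form, C6-C9 and C4-O2, and they close a six-membered ring containing O2. C5-C8 rises to a double bond, while C6-C5, C8-C4 and C9-O2 each drop to a single bond.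

Now we follow the forecaster's thinking along the board. The forecaster reasoned that the methyl group would enrich the diene and that C6 would be its more nucleophilic end. It reasoned that C9 should be the electrophilic site and that the chloroaryl ring would sharpen it somewhat. That pairing should make C6-C9 the more advanced bond and a fairly short one. The forecaster expected C4-O2 to lag and to be stretched further by the aryl ring coming close to the methyl group on C4. It thought the developing oxygen-carbon interaction would be intrinsically weaker. The forecaster argued that a carbon-oxygen bond in the product would be shorter than a carbon-carbon bond, so that the two forming distances should come out of similar magnitude, with C4-O2 slightly the longer.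

As for the climb, the forecaster judged that an aromatic aldehyde with no Lewis acid would be a poor dienophile. It reasoned that the diene would have to bring both of its ends to one side, and that the methyl group of the cis isomer would make this costly. It expected the ortho chlorine to add a further cost. Those three costs should fix the height of the forecast barrier. The forecaster concluded that both bonds should be clearly engaged, so that the transition state should be central.

Now we turn to the calculation. We locate a saddle point with a single imaginary frequency of 521i cm-1, and the path runs in one stage.

Take the new bond between the two carbons. The path ends with C6-C9 at 1.54 Å at the product end of the path and passes through C6-C9 at 2.11 Å at the transition state. The forecast of 2.12 Å for C6-C9 was 0.01 Å too long, which counts as a hit.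

Over on the oxygen side of the ring, the computed path ends with C4-O2 at 1.43 Å at the product end of the path and passes through C4-O2 at 1.99 Å at the transition state. The forecast of 2.22 Å for C4-O2 was 0.23 Å too long.

We can now write energies on the board, and we fix how to read them: unless the sentence names something else, read every energy as electronic energy at PBE0-D3(BJ)/def2-TZVP on geometries from B3LYP-D3(BJ)/def2-SVP in the gas phase and every barrier as measured from the separated molecules. We note a 20.1 kcal/mol barrier above the separated molecules, in electronic energy at B3LYP-D3(BJ)/def2-SVP in the gas phase. The figure we carry forward is a 21.5 kcal/mol barrier above the separated molecules, in electronic energy at PBE0-D3(BJ)/def2-TZVP//B3LYP-D3(BJ)/def2-SVP in the gas phase. The blind forecast of 28.0 kcal/mol for the barrier in electronic energy above the separated molecules at PBE0-D3(BJ)/def2-TZVP//B3LYP-D3(BJ)/def2-SVP in the gas phase was 6.5 kcal/mol too high.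

For the step as a whole, we write down a reaction energy of -29.1 kcal/mol between the separate, relaxed molecules of the two sides, in electronic energy at PBE0-D3(BJ)/def2-TZVP//B3LYP-D3(BJ)/def2-SVP in the gas phase.

Where does the energy of the climb go? The electronic distortion energy of partner A at B3LYP-D3(BJ)/def2-SVP in the gas phase, 32.7 kcal/mol, is larger than that of partner B, 11.5 kcal/mol. Set against these two costs, we have an electronic interaction energy of -24.0 kcal/mol between the two distorted partners at the transition state at B3LYP-D3(BJ)/def2-SVP in the gas phase.

We sketch the frontier orbitals next, and the gap from the HOMO of partner A to the LUMO of partner B at B3LYP-D3(BJ)/def2-SVP, 4.1 eV, is smaller than the gap from the HOMO of partner B to the LUMO of partner A at B3LYP-D3(BJ)/def2-SVP, 6.4 eV.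

For charges and bonds we need one more convention: the charges are IAO charges and the bond orders are of Wiberg's kind, in the IAO basis, at B3LYP-D3(BJ)/def2-SVP. Partner A has given up 0.23 e of charge at the transition state, and partner B has taken up 0.23 e of charge at the transition state. At the methyl-bearing carbon we read -0.10 e on C4 at the reactant end of the path and 0.04 e on C4 at the transition state.

How far have the bonds come? The two new ones show a bond order of 0.43 for C6-C9 and a bond order of 0.38 for C4-O2. Along the old diene frame we read a bond order of 1.46 for C5-C8, a bond order of 1.40 for C6-C5 and a bond order of 1.39 for C8-C4. The carbonyl bond stands at a bond order of 1.41 for C9-O2.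

Along the path C6-C9 and C4-O2 change together. C6-C9 has made 44% of its change in bond order at the transition state, and C4-O2 has made 40% of its change in bond order. The two forming bonds have made 42% of their change in bond order on average. The blind forecast that the transition state would be central holds: the transition state is central.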